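`CC(=O)O[C:7]1=[CH:4][CH:2]=[CH:5][C@:3]1(C)[CH:6]=O`

Take the bonds C6-C5 and C6-C3 in this reaction, `CC(=O)O[C:7]1=[CH:4][CH:2]=[CH:5][C@:3]1(C)[CH:6]=O>>CC(=O)O[C:7]1=[C:3](C)[C@@H:5]([CH:6]=O)[CH:2]=[CH:4]1`: which of the two has to be made, and which has to be broken? As drawn, from left to right, this step is a [1,5]-sigmatropic shift of an acyl group around a cyclopentadiene ring.

Start with the reactant, `CC(=O)O[C:7]1=[CH:4][CH:2]=[CH:5][C@:3]1(C)[CH:6]=O`. You have a five-membered carbon ring, running C7, C4, C2, C5, C3 and back to C7, with double bonds at C4-C7 and C5-C2. C3 is the one saturated ring carbon. It carries a methyl group and the formyl group, whose carbon is C6, and it is the stereocentre of the molecule. C7 carries an acetoxy group through its oxygen, while C4, C2 and C5 carry one hydrogen each.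

So what answers your question? C6-C3 breaks and C6-C5 forms: the formyl group passes from C3 to C5, a ring neighbour of C3. C6 keeps its hydrogen and its oxygen. And what happens in the ring? Four of its bonds change. C3-C7 rises to a double bond, and C2-C4 rises to a double bond. C5-C2 drops to a single bond, and C4-C7 drops to a single bond. Does the ring open? No, the same five carbons still form it.

What is new in the product, `CC(=O)O[C:7]1=[C:3](C)[C@@H:5]([CH:6]=O)[CH:2]=[CH:4]1`? C5 is now the saturated ring carbon and the stereocentre, bearing the formyl group and one hydrogen, and C3, still bearing its methyl group, is an alkene carbon of the ring.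

The geometries come from B3LYP-D3(BJ)/def2-SVP; the barriers, electronic energies in the gas phase, count from the reactant at its lowest located minimum. This step's barrier reads 14.6 kcal/mol at B3LYP-D3(BJ)/def2-SVP and 15.9 kcal/mol at ωB97M-V/def2-TZVP, a move by +1.3 kcal/mol. Among the 136 steps of its class computed alike the median move is +2.2 kcal/mol; between 0.0 kcal/mol and +3.3 kcal/mol lie eight of ten: this step lies inside that span. The barrier at B3LYP-D3(BJ)/def2-SVP with the class's median added came within 2.2 kcal/mol of the barrier at ωB97M-V/def2-TZVP in eight of ten or more of these steps: allow for as much on a next step of the class. For this step the sum is 16.8 kcal/mol and the barrier at ωB97M-V/def2-TZVP 15.9 kcal/mol: 0.9 kcal/mol apart, within the allowance; without the median added the miss is 1.3 kcal/mol; this step is itself among the 136 steps counted.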